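`Clc1ccc([CH:8]=[N+:9]=[N-:5])cc1.FC(F)C[C:4]#[CH:7]`

Exam question: trace the step below along its path from the two starting molecules to the ring, and state how high its barrier is.

Five atoms make up the ring in which the bonds change: C8, N9 and N5 of one molecule, C4 and C7 of the other. The reaction as drawn is `Clc1ccc([CH:8]=[N+:9]=[N-:5])cc1.FC(F)C[C:4]#[CH:7]>>FC(F)C[C:4]1=[CH:7][N:5]=[N:9][C@@H:8]1c1ccc(Cl)cc1`. The step drawn here, read from left to right, is a 1,3-dipolar cycloaddition of a diazo compound to an alkyne.

The diazo compound is `[N-:5]=[N+:9]=[CH:8]c1ccc(Cl)cc1`. Its C8 carries a hydrogen and the para-chlorophenyl ring and is double-bonded to N9, which bears the positive formal charge; N9 is double-bonded in turn to the terminal N5, which bears the negative one. The alkyne is `[CH:7]#[C:4]CC(F)F`. Its C4 carries the difluoroethyl chain, C7 carries a hydrogen, and C4-C7 is a triple bond.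

C8 and N5 are the two ends of a chain of three atoms, and C4 and C7 are the two ends of the alkyne unit. End meets end, so a ring closes. Two bonds form in the drawing: C8-C4 and N5-C7. N9 takes no new bond and stands in the ring between C8 and N5. In the ring of `FC(F)C[C:4]1=[CH:7][N:5]=[N:9][C@@H:8]1c1ccc(Cl)cc1`, C8-N9 drops to a single bond and C4-C7 is a double bond, while C7 and C8 each keep their hydrogen.

Two conventions apply along the path. Energies are given in electronic energy at B3LYP-D3(BJ)/def2-SVP in the gas phase and a barrier is counted from the complex of the two partners, unless something else is named. Bond orders are Wiberg bond orders in the IAO basis.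

The atoms to look at are C8 with C4 and N5 with C7. Once 4% of the stretch of the path in which the bonds change lies behind, the electronic energy at B3LYP-D3(BJ)/def2-SVP in the gas phase has come to 10.9 kcal/mol above the complex of the two partners; C8-C4 measures 2.62 Å (bond order 0.06), N5-C7 measures 2.53 Å (0.07).

Where does the transition state lie? The transition state comes at 33% of the stretch of the path in which the bonds change. The climb to it amounts to an 18.7 kcal/mol barrier in electronic energy above the complex of the two partners at B3LYP-D3(BJ)/def2-SVP in the gas phase. Beside it stands a 21.6 kcal/mol barrier in electronic energy above the complex of the two partners at ωB97M-V/def2-TZVP//B3LYP-D3(BJ)/def2-SVP in the gas phase.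

What do C8-C4 and N5-C7 measure at that point? Once 33% of the stretch of the path in which the bonds change lies behind, the electronic energy at B3LYP-D3(BJ)/def2-SVP in the gas phase has come to 18.7 kcal/mol above the complex of the two partners; C8-C4 measures 2.28 Å (bond order 0.29), N5-C7 measures 2.24 Å (0.29).

Is the transition state early or late in its bond orders? At the transition state the two forming bonds stand, on average, at 27% of their change in bond order; under 40% counts as early and over 60% as late, so it is early; the per cent of the stretch measures something else, the place on the way. The path runs in one stage.

On the way down from the transition state, look again at C8-C4 and N5-C7. Once 99% of the stretch of the path in which the bonds change lies behind, the electronic energy at B3LYP-D3(BJ)/def2-SVP in the gas phase has come to 36.3 kcal/mol below the complex of the two partners; C8-C4 measures 1.56 Å (bond order 0.96), N5-C7 measures 1.54 Å (1.02).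

From the point at 99% of that stretch the energy has 6.8 kcal/mol yet to fall to the minimum at the product end of the path. The step has a -43.1 kcal/mol reaction energy in electronic energy between the minima at the two ends of the path at B3LYP-D3(BJ)/def2-SVP in the gas phase.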